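Which bonds have to be made and which broken when `C[Si](C)(C)C[C:7]1=[CH:1][C:8](=O)[C@H:4]1C#N>>C[Si](C)(C)C/[C:7]([CH:1]=[C:8]=O)=[CH:4]\C#N` runs from left to right?

C8-C4 is the one bond that has to break, and no bond forms between atoms that are unbonded on the left. As drawn, from left to right, this step is an electrocyclic ring opening of a cyclobutenone to a vinylketene.

Take the left-hand molecule. It holds a four-membered ring that carries a ketone. Read round that ring, the atoms are C7, C1, C8 and C4. C7 and C1 share the double bond of the ring. C7 bears a trimethylsilylmethyl group: a methylene carbon carrying a silicon atom with its three methyl groups. C1 bears one hydrogen. C8 is the carbonyl carbon, doubly bonded to its oxygen and joined to both C1 and C4. C4 bears one hydrogen and the cyano group, and it is the one stereocentre of the molecule, drawn as a single enantiomer.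

Besides the bond that breaks, three bonds change their order. C1-C7 drops to a single bond. C8-C1 rises to a double bond. C7-C4 rises to a double bond.

The molecule on the right has no ring: it is an open chain. New in it is the ketene unit, in which C8 is doubly bonded to both C1 and its oxygen, and C1 still bears its hydrogen. Also new is the double bond between C7 and C4, drawn with the cyano group on C4 on the same side as the trimethylsilylmethyl group on C7. C4 is no longer a stereocentre.

Counted from the minimum at the reactant end of the path; in this class one molecule passes through the saddle point; all at B3LYP-D3(BJ)/def2-SVP in the gas phase, the geometries and harmonic frequencies too. Added here is the change in zero-point energy, the energy that a molecule's vibrations keep even at absolute zero. This reaction's barrier: 16.8 kcal/mol in electronic energy, 15.4 kcal/mol with zero-point energy; the correction is -1.4 kcal/mol. 96 reactions counted for the class: a median correction of -1.6 kcal/mol, four in five between -1.8 kcal/mol and -1.4 kcal/mol. A margin of 0.2 kcal/mol around the electronic barrier less 1.6 kcal/mol took in at least four in five of these reactions: keep it for a further reaction. Here: 16.8 kcal/mol less 1.6 kcal/mol leaves 15.2 kcal/mol, against 15.4 kcal/mol computed: 0.2 kcal/mol apart, inside the margin.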